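Here is the drawing, and nothing else yet: `O=[N+]([O-])c1ccc(-[c:5]2[o:2][c:6](=O)[s:7][n:4]2)cc1>>O=[C:6]=[O:2].O=[N+]([O-])c1ccc([C:5]#[N+:4][S-:7])cc1`. The forecaster thought the ring would split in two. As drawn, from left to right, this step is a loss of carbon dioxide from a 1,3,4-oxathiazol-2-one to a nitrile sulfide.

I read the structures now. The ring has five members. Going round it, I meet C5, O2, C6, S7 and N4, and then C5 again. C6 carries a carbonyl oxygen outside the ring. C5 carries the aryl ring, and that ring has a nitro group in the para position. Two bonds break: C5-O2 and S7-C6. C6 leaves with both its oxygens, and that unit is the carbon dioxide. C6-O2 rises to a double bond, and C5-N4 rises to a triple bond. C5, N4 and S7 stay joined as a chain, the nitrile sulfide.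

Now the reasoning from the structures alone. The forecaster reasoned that the ring would have to open considerably at the saddle point. It argued that the sulfur-carbon bond would be the weaker of the two. It expected that bond to end up the longer one there, with the stronger carbon-oxygen bond held shorter. The forecaster judged that carbon dioxide would be very stable and the nitrile sulfide quite energetic. It concluded that the overall change would be modestly uphill and that the transition state would be central. The forecaster reasoned that a step of this type would need sustained heating. It guessed a barrier to match.

I turn to the calculation and take the saddle point itself. It carries a single imaginary frequency of 429i cm-1. I begin with the carbon-oxygen bond. The path opens with C5-O2 at 1.36 Å at the reactant end of the path and reaches C5-O2 at 2.02 Å at the transition state. The forecast of 1.95 Å for C5-O2 was 0.07 Å too short, which counts as a hit.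

The sulfur-carbon bond is my next stop. Here the path opens with S7-C6 at 1.80 Å at the reactant end of the path and reaches S7-C6 at 2.24 Å at the transition state. The forecast of 2.35 Å for S7-C6 was 0.11 Å too long, which counts as a hit.

How far have the bonds come? By bond order is meant the Wiberg bond order in the IAO basis, by charge the IAO charge, at B3LYP-D3(BJ)/def2-SVP. The bond order of C5-O2 at the transition state, 0.28, is smaller than that of S7-C6, 0.49. C5-O2 has made 73% of its change in bond order at the transition state, and S7-C6 has made 53% of its change in bond order. The two breaking bonds have made 63% of their change in bond order on average. At the transition state, S7-C6 is less advanced than C5-O2. In the motion across the saddle, C5-O2 makes up 57% of the stretching of the two breaking bonds in the imaginary mode, and S7-C6 makes up 43% of the stretching of the two breaking bonds in the imaginary mode. Two other bonds remain to read, and I find a bond order of 2.20 for C5-N4 at the transition state and a bond order of 1.55 for C6-O2. I also look at sulfur, where the charge goes from 0.36 e on S7 at the reactant end of the path to 0.11 e on S7 at the transition state. The path runs in one stage. What does the saddle point look like, then? The blind forecast that the transition state would be central does not hold: this is a late transition state.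

Energies come last, and I fix the convention for them here. Barriers are counted from the reactant at its lowest located minimum; unless something else is named they are given in electronic energy, in the gas phase, at ωB97M-V/def2-TZVP//B3LYP-D3(BJ)/def2-SVP. I start with the two ends of the step. Between them stands a reaction energy in electronic energy between the separate, relaxed molecules of the two sides at ωB97M-V/def2-TZVP//B3LYP-D3(BJ)/def2-SVP in the gas phase that comes to 22.8 kcal/mol. Does a surrounding medium change the climb? Going from the gas phase to the SMD (solvation model based on density) continuum model of acetonitrile at B3LYP-D3(BJ)/def2-SVP, in electronic energy, lowers the barrier, counted from the reactant at its lowest located minimum, by 1.3 kcal/mol. Going from the gas phase to the SMD (solvation model based on density) continuum model of toluene at B3LYP-D3(BJ)/def2-SVP, in electronic energy, moves the barrier, counted from the reactant at its lowest located minimum, by 0.7 kcal/mol, which counts as about the same. That leaves the height itself, which I take across the methods. Keeping the structures of the saddle point and of the minima on both sides as B3LYP-D3(BJ)/def2-SVP gave them, the barrier in electronic energy above the reactant at its lowest located minimum in the gas phase is 35.0 kcal/mol at B3LYP-D3(BJ)/def2-SVP, 41.3 kcal/mol at PBE0-D3(BJ)/def2-SVP, 42.4 kcal/mol at PBE0-D3(BJ)/def2-TZVP, 40.1 kcal/mol at ωB97X-D/6-311+G(d,p) and 43.5 kcal/mol at ωB97M-V/def2-TZVP. The blind forecast of 35.0 kcal/mol for the barrier in electronic energy above the reactant at its lowest located minimum at ωB97M-V/def2-TZVP//B3LYP-D3(BJ)/def2-SVP in the gas phase was 8.5 kcal/mol too low.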